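`C[Si](C)(C)/[CH:7]=[CH:5]/[CH:6]=[CH2:3].N#C[C:1]#[CH:8]>>C[Si](C)(C)[C@H:7]1[CH:5]=[CH:6][CH2:3][C:1](C#N)=[CH:8]1`

`FC(F)(F)/[CH:7]=[CH:5]/[CH:6]=[CH2:3].N#C[C:1]#[CH:8]>>N#C[C:1]1=[CH:8][C@@H:7](C(F)(F)F)[CH:5]=[CH:6][CH2:3]1`

Read from left to right, both reactions drawn here are of one class: each is a Diels-Alder reaction with an alkyne as the dienophile.

One group is swapped on C7: the trimethylsilyl member has a silicon bearing three methyl groups bound there, and the trifluoromethyl member has a carbon bearing three fluorines. The rest of the drawing is shared. The diene is a four-carbon chain running C3, C6, C5, C7, with a methylene end at C3 and a hydrogen plus the changed group at C7. Its partner in both members is cyanoacetylene: C1 carries the cyano group, C8 carries a hydrogen, and C1-C8 is the triple bond. Two bonds form in both reactions, C3-C1 and C7-C8, and no bond breaks. C3-C6 drops to a single bond, C5-C7 drops to a single bond, and C6-C5 rises to a double bond. C1-C8 is a triple bond in the alkyne and a double bond in the product. The changed group sits directly on C7, an atom that gains a bond. Each product is a six-membered ring of C7, C5, C6, C3, C1 and C8, with double bonds at C6-C5 and C1-C8. Its C3 is a ring methylene, C1 keeps the cyano group, and C7 keeps a hydrogen and the changed group.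

A gap is called only where it is larger than 1.0 kcal/mol; the geometries come from the gas phase for both media; electronic energy and the level B3LYP-D3(BJ)/def2-SVP apply to every barrier here; for either member a barrier is the height above the separated molecules. The trimethylsilyl member's barrier stands at 13.6 kcal/mol and the trifluoromethyl member's at 13.9 kcal/mol in the gas phase, a gap of 0.3 kcal/mol: too close to call. In a conductor-like polarizable continuum model of acetonitrile the barrier is 12.9 kcal/mol for the trimethylsilyl member and 14.1 kcal/mol for the trifluoromethyl member; the trimethylsilyl member's is the lower by 1.2 kcal/mol. The trimethylsilyl member's barrier moves by -0.7 kcal/mol from the gas phase to the conductor-like model of acetonitrile, the trifluoromethyl member's by +0.2 kcal/mol: the gap (the trifluoromethyl member's barrier less the trimethylsilyl member's) goes from +0.3 kcal/mol to +1.2 kcal/mol and so moves by 0.9 kcal/mol. Taking the counted pairs of the class together, 195 pairs of 214 reactions, by size, the median move is 0.7 kcal/mol for a barrier and 0.5 kcal/mol for a gap, and eight gaps of ten move by 0.9 kcal/mol or less; where the gap is called in the gas phase, in 122 pairs, the order holds in the conductor-like model of acetonitrile in 108, turns in none and is too close to call in 14; this pair is among those counted. Where a further pair of the class comes in, the estimate of the gap in the conductor-like model of acetonitrile is the gap in the gas phase, to within 0.9 kcal/mol in eight cases of ten; against a gap's 0.5 kcal/mol, a barrier's own median move is 0.7 kcal/mol: more, but not twice as much; the 0.9 kcal/mol comes from the spread of the gaps' moves and says nothing of the error of the continuum model. Here the gap moves by 0.9 kcal/mol, which is within the allowance of 0.9 kcal/mol; in the gas phase the two are too close to call; in the conductor-like model of acetonitrile the trimethylsilyl member has the lower barrier.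

How often such an estimate holds was counted on some computed cases of the class; for further cases it may hold less often.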